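`C[C:9](=O)/[C:4](N)=[CH:3]\[OH:8]`

The ring of atoms in which the bonds change at the saddle point has four members, C9, C4, C3 and O8, and it belongs to this reaction: `C[C:9](=O)/[C:4](N)=[CH:3]\[OH:8]>>C[C:9](=O)[OH:8].N[C:4]#[CH:3]`. A carbon-oxygen bond forms, a carbon-carbon bond breaks, a carbon-oxygen bond breaks and a carbon-carbon double bond becomes a triple bond: this step and the other members of its class, steps that start from one molecule, taken from a public data set and computed anew, share this pattern of bonds. The sorting looks at the changing bonds and at which of them share an atom, at nothing beyond in the molecule; the members hold up to 10 non-hydrogen atoms. The reactant is an open chain that carries an acetyl group, an amino group and a hydroxyl group on a carbon-carbon double bond. C4 is one end of that double bond: it bears the amino nitrogen and is joined to C9, the carbonyl carbon of the acetyl group. C3 is the other end: it bears one hydrogen and the hydroxyl oxygen O8. This end of the molecule is an enol. The stereo marks as drawn put C9 and O8 on the same side of the C4-C3 double bond. These two atoms are not bonded to each other in the reactant: they stand three bonds apart along the chain C9, C4, C3, O8. In the step, C9-O8 forms, C9-C4 breaks, C3-O8 breaks, and C4-C3 rises to a triple bond. The chain comes apart into two molecules. One is acetic acid, `C[C:9](=O)[OH:8]`, in which C9 bears the methyl group, the carbonyl oxygen and the new hydroxyl group on O8. The other is aminoacetylene, `[CH:3]#[C:4]N`, with the amino nitrogen on C4 and the hydrogen on C3 at the two ends of the triple bond. In this class one molecule passes through the saddle point; level, geometries and harmonic frequencies: B3LYP-D3(BJ)/def2-SVP; an ideal gas, 298.15 K, 1 atm; barriers count from the minimum at the reactant end of the path. To the electronic barrier are added the changes in zero-point energy and thermal enthalpy and the entropy term, which is minus the temperature times the change in entropy. This step's barrier is 76.9 kcal/mol in electronic energy and 74.6 kcal/mol in free energy: a correction of -2.3 kcal/mol. The class is counted over 78 steps: their median correction is -3.0 kcal/mol, and four in five of them fall between -4.5 kcal/mol and -2.0 kcal/mol; the step told here lies inside that range. For a further step of the class: its electronic barrier less 3.0 kcal/mol, margin 1.5 kcal/mol: enough in at least four of five counted steps. Checked on this step itself: 73.9 kcal/mol from the rule, 74.6 kcal/mol from the calculation, a distance of 0.7 kcal/mol, inside the margin.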